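`C=[C:3]1C[C@:8]1(C)/[C:9](O)=[CH:1]\C`

The bonds change within a ring of four atoms at the saddle point: C1, C3, C8 and C9. In the reactant `C=[C:3]1C[C@:8]1(C)/[C:9](O)=[CH:1]\C`, C3 and C8 are neighbours in a three-membered carbon ring. C3 carries a methylene group outside that ring, and C8 carries a methyl group and the carbon C9. C9 bears the hydroxyl group and is doubly bonded to C1, which holds a hydrogen and a methyl group. In the product `C=[C:3]1C[C:8](C)=[C:9](O)[C@H:1]1C`, C1 is attached to C3, and a five-membered carbon ring has taken the place of the small one. Reading the two drawings against each other yields the list of changes. C3-C1 forms. C8-C3 breaks. C8-C9 rises to a double bond. C9-C1 drops to a single bond. The methylene group on C3 and the hydroxyl group on C9 are drawn alike on both sides, and the carbon that links C3 and C8 in the small ring stays bonded to both of them. The step thus moves C3 from C8 to C1, across the three-carbon unit made of C8, C9 and C1, and the double bond shifts along that unit in the opposite sense.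

The saddle point and the minima on both sides were optimised at B3LYP-D3(BJ)/def2-SVP, and every other level enters as a single point on those structures. How high is the barrier of this four-atom shift, and how far does the number depend on the level that is named with it? What does the reaction energy come to at each level? An answer needs a convention: barriers are counted from the minimum at the reactant end of the path; unless something else is named they are given in electronic energy, in the gas phase, at B3LYP-D3(BJ)/def2-SVP.

For the climb from the reactant minimum, keeping the structures of the saddle point and of the minima on both sides as B3LYP-D3(BJ)/def2-SVP gave them, the barrier in electronic energy above the minimum at the reactant end of the path in the gas phase is 57.8 kcal/mol at B3LYP-D3(BJ)/def2-SVP, 58.0 kcal/mol at B3LYP/def2-SVP, 61.5 kcal/mol at M06-2X/def2-TZVP and 60.4 kcal/mol at ωB97M-V/def2-TZVP.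

The reaction energies form a separate set. The geometry's own level yields a reaction energy in electronic energy between the minima at the two ends of the path at B3LYP-D3(BJ)/def2-SVP in the gas phase that comes to -34.6 kcal/mol. Leaving out the dispersion term yields a reaction energy in electronic energy between the minima at the two ends of the path at B3LYP/def2-SVP//B3LYP-D3(BJ)/def2-SVP in the gas phase that comes to -34.3 kcal/mol. Next stands a reaction energy in electronic energy between the minima at the two ends of the path at M06-2X/def2-TZVP//B3LYP-D3(BJ)/def2-SVP in the gas phase that comes to -31.8 kcal/mol. The remaining level returns a reaction energy in electronic energy between the minima at the two ends of the path at ωB97M-V/def2-TZVP//B3LYP-D3(BJ)/def2-SVP in the gas phase that comes to -34.9 kcal/mol.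

The shifts of the barrier against the geometry's own level come in the same order of levels. As for the dispersion term, at B3LYP-D3(BJ)/def2-SVP, in electronic energy, the D3(BJ) dispersion term moves the barrier, counted from the minimum at the reactant end of the path, by 0.2 kcal/mol, which counts as about the same. Set against B3LYP-D3(BJ)/def2-SVP, M06-2X/def2-TZVP//B3LYP-D3(BJ)/def2-SVP raises the barrier, counted from the minimum at the reactant end of the path, by 3.6 kcal/mol, both in electronic energy in the gas phase. Set against B3LYP-D3(BJ)/def2-SVP, ωB97M-V/def2-TZVP//B3LYP-D3(BJ)/def2-SVP raises the barrier, counted from the minimum at the reactant end of the path, by 2.5 kcal/mol, both in electronic energy in the gas phase.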